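Notes to self, ring first. `CO[C:1](=O)[C@:7]1(C)[CH:8]=[CH:6][C:3](c2ccoc2)=[CH:5]1` has a ring of five carbons. C7 is the one saturated ring carbon, and it bears a methyl group and the ester group, joined through the carbonyl carbon C1. C7 has two ring neighbours, C8 and C5, each with one hydrogen. C8 is double-bonded to C6, and C5 is double-bonded to C3. The furyl group sits on C3. C3 is bonded directly to C5, while C6 stands between C3 and C8. The two neighbours of C7 look alike at first glance, and the furyl group is what tells them apart.

The ester group can leave C7 for either neighbour, and C1-C7 breaks on both paths. The shift to the remote carbon is drawn as `CO[C:1](=O)[C@:7]1(C)[CH:8]=[CH:6][C:3](c2ccoc2)=[CH:5]1>>CO[C:1](=O)[C@H:8]1[C:7](C)=[CH:5][C:3](c2ccoc2)=[CH:6]1`. Here C1-C8 forms. C7-C5 and C6-C3 rise to double bonds, while C8-C6 and C3-C5 drop to single bonds. The shift towards the group is drawn as `CO[C:1](=O)[C@:7]1(C)[CH:8]=[CH:6][C:3](c2ccoc2)=[CH:5]1>>CO[C:1](=O)[C@@H:5]1[C:7](C)=[CH:8][CH:6]=[C:3]1c1ccoc1`. Now C1-C5 forms, C7-C8 and C3-C6 rise to double bonds, and C5-C3 and C6-C8 drop to single bonds. The starting molecule is the same in both, the moving group is the same, and the furyl group stays on C3. The receiving carbon is the drawn difference.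

What would one expect before any calculation? For the shift towards the group, the forecaster reasoned that the furyl group would stand on the fourth carbon of the chain from C7 to C5 and would give almost no electronic help. The forecaster expected that the bridging ester group would be forced right beside the furyl group, and it thought that this would raise the barrier. For the shift to the remote carbon, the forecaster reasoned that the furyl group would stand on the central carbon of the chain from C7 through C5 to C8. A large share of the charge at the transition state should lie on that carbon, and the furyl ring should stabilise the partly charged ring fragment. The ester group should also travel on the side of the ring far from the furyl group. The forecaster expected that the shift to the remote carbon would have the lower barrier.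

The level is ωB97M-V/def2-TZVP//B3LYP-D3(BJ)/def2-SVP in the gas phase and the energies are given in electronic energy, unless something else is named; a barrier is counted from the reactant at its lowest located minimum. The blind forecast that the shift to the remote carbon path would have the lower barrier does not hold: the barrier in electronic energy above the reactant at its lowest located minimum at ωB97M-V/def2-TZVP//B3LYP-D3(BJ)/def2-SVP in the gas phase on the shift towards the group path, 31.1 kcal/mol, and that on the shift to the remote carbon path, 31.9 kcal/mol, are about the same.

Put as a gap, the barrier in electronic energy above the reactant at its lowest located minimum at ωB97M-V/def2-TZVP//B3LYP-D3(BJ)/def2-SVP in the gas phase of the shift to the remote carbon path and that of the shift towards the group path lie 0.8 kcal/mol apart, which counts as about the same. The shift towards the group path and the shift to the remote carbon path lie too close to name a winner.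

Next, the saddle points themselves, one path at a time. By bond order is meant the Wiberg bond order in the IAO basis, by charge the IAO charge, at B3LYP-D3(BJ)/def2-SVP. The transition state is central in both paths.

Take the ester group arriving at C5: C1-C5 has made 48% of its change in bond order at the transition state of the shift towards the group path, and C1-C7 and C1-C5 are about equally far along at the transition state of the shift towards the group path. Over on the other side of the ring, C1-C8 has made 44% of its change in bond order at the transition state of the shift to the remote carbon path. Set side by side, the two paths are about the same in the share of its change in bond order that C1-C7 has made, the charge on C1 and the charge on C7, all at the transition state.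

What still differs between the paths is the receiving carbon. At these two carbons the optimised saddle points have -0.16 e on C5 at the transition state of the shift towards the group path and -0.15 e on C8 at the transition state of the shift to the remote carbon path.

Now the product sides. Comparing them, the reaction energy in electronic energy between the separate, relaxed molecules of the two sides at ωB97M-V/def2-TZVP//B3LYP-D3(BJ)/def2-SVP in the gas phase on the shift to the remote carbon path, -3.3 kcal/mol, is higher than that on the shift towards the group path, -4.4 kcal/mol.

One more pair of barriers belongs in these notes, from the level of the geometries: the barrier in electronic energy above the reactant at its lowest located minimum at B3LYP-D3(BJ)/def2-SVP in the gas phase on the shift towards the group path, 28.0 kcal/mol, is lower than that on the shift to the remote carbon path, 29.1 kcal/mol.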